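`C/[N+:4]([O-:3])=[CH:1]/c1ccc(Cl)cc1.[CH:2]#[CH:6]>>C[N:4]1[O:3][CH:6]=[CH:2][C@@H:1]1c1ccc(Cl)cc1`

`CC(=O)/[CH:1]=[N+:4](/C)[O-:3].[CH:2]#[CH:6]>>CC(=O)[C@@H:1]1[N:4](C)[O:3][CH:6]=[CH:2]1`

As drawn, from left to right, either reaction is a 1,3-dipolar cycloaddition of a nitrone to an alkyne.

The single change between the two structures is the group on C1. The 4-chlorophenyl member carries a benzene ring there, with a chlorine at the para position, and the acetyl member carries a methyl ketone, joined through its carbonyl carbon. So the changed group sits directly on a reacting atom, in both cases. The rest of the drawing is shared. In each nitrone, C1 holds one hydrogen and a double bond to N4; N4 has a formal plus charge and a methyl group; O3, single-bonded to N4, has a formal minus charge. The other molecule is plain acetylene, with C2 and C6 joined by a triple bond and one hydrogen on each carbon. Two bonds form: C1-C2 and O3-C6. No bond is broken. C1-N4 drops to a single bond, and C2-C6 ends as a double bond. Each product is a neutral five-membered ring of O3, N4, C1, C2 and C6, with the methyl group still on N4. C1 is now a stereocentre, and one configuration is drawn for each product.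

The geometries come from B3LYP-D3(BJ)/def2-SVP for both levels; the barriers are given in electronic energy, in the gas phase; no lower barrier is named where the two lie within 1.0 kcal/mol; a barrier means, for both members, the height above the separated molecules.

At B3LYP-D3(BJ)/def2-SVP the calculation gives 11.7 kcal/mol for the 4-chlorophenyl member and 8.6 kcal/mol for the acetyl member: the acetyl member has the lower barrier, by 3.1 kcal/mol.

The 4-chlorophenyl member's barrier stands at 16.2 kcal/mol and the acetyl member's at 12.3 kcal/mol at B3LYP-D3(BJ)/def2-TZVP: the acetyl member has the lower barrier, by 3.9 kcal/mol.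

The change from B3LYP-D3(BJ)/def2-SVP to B3LYP-D3(BJ)/def2-TZVP moves the 4-chlorophenyl member's barrier by +4.5 kcal/mol and the acetyl member's by +3.7 kcal/mol; taken as the acetyl member's barrier less the 4-chlorophenyl member's, the gap is -3.1 kcal/mol at B3LYP-D3(BJ)/def2-SVP and -3.9 kcal/mol at B3LYP-D3(BJ)/def2-TZVP, a move of 0.8 kcal/mol.

With 438 pairs of 420 reactions of this class counted, a single barrier moves by a median of 4.9 kcal/mol, the gap of a pair by a median of 0.4 kcal/mol, signs left aside; eight of ten gaps stay within 0.8 kcal/mol; of the 285 pairs with a called gap at B3LYP-D3(BJ)/def2-SVP the order is the same at B3LYP-D3(BJ)/def2-TZVP for 253, the other way round for none and too close to call for 32; this pair is among those counted.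

With a further pair of the class in view, the estimate of the gap at B3LYP-D3(BJ)/def2-TZVP is the gap at B3LYP-D3(BJ)/def2-SVP, to within 0.8 kcal/mol in eight cases of ten; a barrier by itself moves by 4.9 kcal/mol in the median, at least twice as far as a gap (0.4 kcal/mol); what is counted is what the change of level does to a pair's gap, not the error of either level.

Worked on this pair: a move of 0.8 kcal/mol, within the allowance of 0.8 kcal/mol; the pair's order holds: the acetyl member has the lower barrier at B3LYP-D3(BJ)/def2-SVP and at B3LYP-D3(BJ)/def2-TZVP.

How often such an estimate holds was counted on some computed cases of the class; for further cases it may hold less often.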